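`C1CC1[NH2+:7][BH3-:3].C[C:8](C(F)F)=[O:1]`

Two bonds have to form, H7-O1 and H3-C8, and two have to break, H7-N7 and B3-H3. The reaction as drawn is `C1CC1[NH2+:7][BH3-:3].C[C:8](C(F)F)=[O:1]>>C1CC1[NH:7][BH2:3].C[C@@H:8](C(F)F)[OH:1]`. As drawn, from left to right, this step is a transfer of two hydrogens from an amine borane to a carbonyl group.

Read the left side first. In the amine borane `[BH3-:3][NH2+:7]C1CC1`, N7 carries H7 and a formal positive charge, and B3 carries H3 and a formal negative charge. The amine nitrogen also carries a three-membered carbon ring. In its partner, the ketone `C[C:8](=[O:1])C(F)F`, C8 is joined to a methyl group and a difluoromethyl group and is double bonded to O1. The right side holds `[BH2:3][NH:7]C1CC1` and the alcohol `C[C@H:8]([OH:1])C(F)F`. There the former H3 is bonded to C8, the former H7 is bonded to O1, and C8-O1 drops to a single bond. N7 and B3 carry no formal charge on that side. The methyl group, the difluoromethyl group and the ring stand as drawn on both sides. Each of the two hydrogens changes partners: H7 goes from nitrogen to oxygen, H3 from boron to carbon.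

Throughout, by bond order is meant the Wiberg bond order in the IAO basis, by charge the IAO charge. The setting, unless another is named: electronic energy, B3LYP-D3(BJ)/def2-SVP, the gas phase; a barrier is measured from the complex of the two partners.

Both hydrogens have to leave one atom and reach another, so the distances to watch are those at H7 and H3. For these two atoms in the calculation, the point at 1% of the stretch of the path in which the bonds change has an electronic energy at B3LYP-D3(BJ)/def2-SVP in the gas phase of 3.0 kcal/mol above the complex of the two partners, with 1.79 Å for H7-O1 (bond order 0.07), 2.11 Å for H3-C8 (0.05), 1.03 Å for H7-N7 (0.82), 1.23 Å for B3-H3 (0.90).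

How high is the transition state? The climb in the calculation comes to a 6.1 kcal/mol barrier above the complex of the two partners, in electronic energy at B3LYP-D3(BJ)/def2-SVP in the gas phase. Beside it stands a 10.3 kcal/mol barrier above the complex of the two partners, in electronic energy at ωB97M-V/def2-TZVP//B3LYP-D3(BJ)/def2-SVP in the gas phase.

Where on the path does the transition state lie? The transition state comes at 42% of the stretch of the path in which the bonds change.

How far have the four bonds got there? At the transition state the four forming and breaking bonds stand, on average, at 35% of their change in bond order; under 40% counts as early and over 60% as late, so it is early; the per cent of the stretch measures something else, the place on the way.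

Do H7-O1 and H7-N7, the two bonds at H7, change together or one after the other? Along the path H7-O1 and H7-N7 change together.

And how do B3-H3 and H3-C8, the two bonds at H3, stand against each other at the transition state? B3-H3 and H3-C8 are about equally far along at the transition state.

Where on the path does each of these two get to half of its change? B3-H3 reaches half of its change at 43% of the stretch of the path in which the bonds change, and H3-C8 reaches half of its change at 45% of that stretch.

Then H7 and H3 once more, where the path has passed the transition state: the point at 50% of the stretch of the path in which the bonds change has an electronic energy at B3LYP-D3(BJ)/def2-SVP in the gas phase of 4.1 kcal/mol above the complex of the two partners, with 1.24 Å for H7-O1 (bond order 0.44), 1.24 Å for H3-C8 (0.59), 1.27 Å for H7-N7 (0.45), 1.47 Å for B3-H3 (0.33).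

From the point at 50% of that stretch the energy has 26.5 kcal/mol yet to fall to the minimum at the product end of the path. The calculation gives a -22.4 kcal/mol reaction energy between the minima at the two ends of the path, in electronic energy at B3LYP-D3(BJ)/def2-SVP in the gas phase.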